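`C[SiH2:2][CH2:8]/[CH:5]=[CH:3]/C1CCCC1`

The two bonds on the list are Si2-C3 and Si2-C8, both at the silicon of `C[SiH2:2][CH2:8]/[CH:5]=[CH:3]/C1CCCC1>>C[SiH2:2][C@@H:3](C1CCCC1)[CH:5]=[CH2:8]`. The starting material is an allylsilane. Its silicon, Si2, carries one methyl group and two hydrogens, and its fourth bond runs to the methylene carbon C8. C8 is joined to C5, and C5 is joined to C3 by a double bond drawn (E). The middle carbon, C5, bears one hydrogen. C3 carries one hydrogen and a cyclopentyl group, a ring of five carbons. The silicon has to cross the three-carbon chain from one end to the other: Si2-C8 breaks at the methylene end, and Si2-C3 forms at the end that bears the ring. In the same step, C8-C5 rises to a double bond and C5-C3 drops to a single bond. What is new in the product is a terminal vinyl group, made up of C5 and C8, and a stereocentre at C3, which now bears the silyl group and that vinyl group beside its ring and its hydrogen.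

A card (the numbers of one class's reactions, counted together) of this reaction's class rests on 51 reactions that we have computed ourselves; each is, as drawn, a 1,3-silyl shift of an allylsilane; without exception they start from an allylsilane with an (E) group at position 3 and one methyl group and two hydrogens on silicon. A barrier counts from the minimum at the reactant end of the path; all energies are electronic, at ωB97M-V/def2-TZVP//B3LYP-D3(BJ)/def2-SVP in the gas phase. Half of the card's barriers lie under 47.5 kcal/mol, half over it; the middle eight tenths reach from 43.3 kcal/mol to 50.6 kcal/mol. Tried on its own members, each left out in turn, the median of the others misses the calculated barrier by 2.5 kcal/mol on the mean; 53% of these estimates lie within two kcal/mol. For this reaction, left out of the count, the card says 47.4 kcal/mol. Computed for this reaction itself, the barrier is 47.7 kcal/mol. Of the card's barriers eight in ten fill a range, and this one lies inside it. Estimate and calculation lie 0.3 kcal/mol apart, the estimate too low; on the mean the card errs by 2.5 kcal/mol, so this miss is the smaller. At the saddle point, Si2-C3: between 2.32 Å and 2.39 Å in eight of ten of the card's reactions, 2.36 Å by the card's estimate, 2.32 Å in the calculation; Si2-C8: between 2.34 Å and 2.46 Å in eight of ten of the card's reactions, 2.42 Å by the card's estimate, 2.35 Å in the calculation.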